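`N#CCC/[C:3]([CH2:8]CC#N)=[O+:2]/[O-:7]>>N#CCC/[C:3](=[CH:8]/CC#N)[O:2][OH:7]`

`CC(=O)OCC/[C:3]([CH2:8]COC(C)=O)=[O+:2]/[O-:7]>>CC(=O)OCC/[C:3](=[CH:8]/COC(C)=O)[O:2][OH:7]`

As drawn, from left to right, either reaction is a 1,4-shift of a hydrogen from the syn alkyl group of a carbonyl oxide to its end oxygen.

The change between the two structures is the group on C8 and the matching group on the other alkyl arm: the cyanomethyl member carries a cyanomethyl group in both places, the acetoxymethyl member an acetoxymethyl group. Each starting molecule is a carbonyl oxide. C3 is the central carbon, double-bonded to O2, and O2 is joined to the end oxygen O7; as drawn, O2 has the formal plus charge and O7 the formal minus charge. Two alkyl arms stand on C3. One begins at C8, a carbon that holds H8 and the changed group. The other arm has the same make-up, a methylene bearing that same group, and none of its bonds changes.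

In both reactions, H8 shifts from C8 to O7: H8-O7 forms and H8-C8 breaks. C8-C3 rises to a double bond and C3-O2 drops to a single bond. The changed group stands directly on C8, a reacting atom that gives up its bond to H8. The group's own methylene is the atom bonded to C8, and the cyano group or the acetate lies beyond it.

Each product is an alkene with a hydroperoxide group on C3: O2 is bonded to C3, and O7 is bonded to O2 and holds the former H8. The formal charges are gone. C8 is now an alkene carbon, and the changed group is a substituent on it.

Both media use one set of geometries, optimised in the gas phase; both members' barriers are counted from the reactant at its lowest located minimum; which barrier is the lower is said only for gaps over 1.0 kcal/mol; the kind of energy and the level stay the same throughout: electronic energy, at B3LYP-D3(BJ)/def2-SVP.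

The cyanomethyl member comes to a barrier of 18.8 kcal/mol in the gas phase, the acetoxymethyl member to one of 17.3 kcal/mol; the acetoxymethyl member's is the lower by 1.5 kcal/mol.

In a conductor-like polarizable continuum model of acetonitrile, the cyanomethyl member has a barrier of 20.4 kcal/mol and the acetoxymethyl member one of 19.5 kcal/mol, a gap of 0.9 kcal/mol: too close to call.

The cyanomethyl member's barrier moves by +1.6 kcal/mol from the gas phase to the conductor-like model of acetonitrile, the acetoxymethyl member's by +2.2 kcal/mol; the gap between the two, counted as the acetoxymethyl member's barrier less the cyanomethyl member's, changes from -1.5 kcal/mol to -0.9 kcal/mol, by 0.6 kcal/mol.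

Across 82 counted pairs of 38 reactions in this class, a single barrier moves by a median of 2.2 kcal/mol, the gap of a pair by a median of 0.9 kcal/mol, signs left aside; eight of ten gaps stay within 1.9 kcal/mol; of the 54 pairs whose gap is called in the gas phase, the order in the conductor-like model of acetonitrile is the same in 46, the reverse in 1 and too close to call in 7; this pair is among those counted.

Where a further pair of the class comes in, the gap in the gas phase carries over to the conductor-like model of acetonitrile as it is, within 1.9 kcal/mol in eight cases of ten; a single barrier is another matter: its median move, 2.2 kcal/mol, is at least twice the gap's, 0.9 kcal/mol; these numbers leave aside how near the continuum model comes to the truth.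

For this pair the gap's move is 0.6 kcal/mol: within the 1.9 kcal/mol that covers eight cases of ten; and the order that is called in the gas phase cannot be called in the conductor-like model of acetonitrile.

How often such an estimate holds was counted on some computed cases of the class; for further cases it may hold less often.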